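`COC(=O)[C:7]#[N+:6][N-:5]C.C1CC1[N:1]=[CH2:2]`

Notes for later on this step. On one partner, C7 carries the methyl ester group directly, N5 carries a methyl group, and N6 stands between them with nothing on it but those two neighbours. N6 has the formal plus charge and N5 the formal minus. C7 is triply bonded to N6 as drawn. On the other partner, N1 carries the cyclopropyl ring through one ring carbon, and C2 is a bare methylene end, double-bonded to N1. Written out, the reaction is `COC(=O)[C:7]#[N+:6][N-:5]C.C1CC1[N:1]=[CH2:2]>>COC(=O)[C:7]1=[N:6][N:5](C)[CH2:2][N:1]1C1CC1`. The step drawn here, read from left to right, is a 1,3-dipolar cycloaddition of a nitrile imine to an imine.

Reading the drawing: C7-N1 forms and N5-C2 forms. So the carbon with the ester group ends up on the nitrogen with the cyclopropyl ring, and the nitrogen with the methyl group ends up on the methylene carbon. N1-C2 drops to a single bond. The product as drawn holds a new five-membered ring, and its formal charges are gone. In that ring C7 keeps the ester group and is double-bonded to N6. N5 has three single bonds, to its methyl group, to N6 and to C2. N1 has three as well, to the cyclopropyl ring, to C7 and to C2.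

What the drawing leaves open is how the path runs, and that needs numbers. For these notes, energies are given in electronic energy at B3LYP-D3(BJ)/def2-SVP in the gas phase, unless something else is named, and a barrier is counted from the complex of the two partners. Also, by bond order is meant the Wiberg bond order in the IAO basis. The two forming bonds get read at each point. Watch C7-N1 and N5-C2 here: 2% into the stretch of the path in which the bonds change, the electronic energy at B3LYP-D3(BJ)/def2-SVP in the gas phase stands at 6.8 kcal/mol above the complex of the two partners; C7-N1 is 2.38 Å long (bond order 0.11), N5-C2 is 3.01 Å long (0.02).

Where does the transition state lie? 14% of the stretch of the path in which the bonds change lies before the transition state. Early or late is judged here by the bond orders: on average the two forming bonds have come 15% of their way at the transition state (early under 40%, late over 60%), which makes it early; the place on the way, in per cent of the stretch, is a second measure.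

How high does the path climb to reach it? The climb comes out as a barrier of 8.3 kcal/mol at B3LYP-D3(BJ)/def2-SVP in the gas phase, in electronic energy, above the complex of the two partners. Alongside it stands a barrier of 10.3 kcal/mol at ωB97M-V/def2-TZVP//B3LYP-D3(BJ)/def2-SVP in the gas phase, in electronic energy, above the complex of the two partners.

Do C7-N1 and N5-C2 change together or one after the other? Along the path N5-C2 lags behind C7-N1. Here C7-N1 reaches half of its change at 23% of the stretch of the path in which the bonds change, and N5-C2 reaches half of its change at 79% of that stretch. The path runs in two stages through a single transition state, with no minimum between them.

Back to C7-N1 and N5-C2 at one more point: 99% into the stretch of the path in which the bonds change, the electronic energy at B3LYP-D3(BJ)/def2-SVP in the gas phase stands at 36.9 kcal/mol below the complex of the two partners; C7-N1 is 1.43 Å long (bond order 1.02), N5-C2 is 1.53 Å long (0.92). The point at 99% of that stretch is not the path's end: its energy stands 13.5 kcal/mol above the minimum at the product end of the path. The step has a reaction energy of -50.4 kcal/mol at B3LYP-D3(BJ)/def2-SVP in the gas phase, in electronic energy, between the minima at the two ends of the path.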